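Student: Two molecules on the left, one on the right: how do I read this step, and how far apart do its two reaction energies lie?

Tutor: Begin with the groups at the reacting atoms, as drawn in `FC(F)[C:1]#[N+:9][S-:6].FC(F)(F)[N:3]=[CH2:5]>>FC(F)[C:1]1=[N:9][S:6][CH2:5][N:3]1C(F)(F)F`. The step drawn here, read from left to right, is a 1,3-dipolar cycloaddition of a nitrile sulfide to an imine. On the left, the nitrile sulfide `FC(F)[C:1]#[N+:9][S-:6]` has a difluoromethyl group on C1, whose carbon bears two fluorines and one hydrogen. C1 is triply bonded to N9. N9 bears a positive formal charge and S6, bonded to it, a negative one. The imine `[CH2:5]=[N:3]C(F)(F)F` has a trifluoromethyl group on N3, and a double bond joins N3 to C5, a methylene end with two hydrogens. On the right stands one molecule, `FC(F)[C:1]1=[N:9][S:6][CH2:5][N:3]1C(F)(F)F`, with a five-membered ring that holds two nitrogens, one sulfur and two carbons. The formal charges on N9 and S6 are absent from it as drawn. Two bonds are new on this side: C1-N3 forms, joining the carbon that bears the difluoromethyl group to the nitrogen that bears the trifluoromethyl group, and S6-C5 forms, joining sulfur to the methylene end. No bond is gone outright. N3-C5 drops to a single bond, and C1-N9 is drawn double where it was triple.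

The two reaction energies told here are taken between the separate, relaxed molecules of the two sides, as the product side's energy less the reactant side's; geometries, harmonic frequencies and energies are all computed at B3LYP-D3(BJ)/def2-SVP in the gas phase; in this class two molecules become one; 298.15 K, every species an ideal gas at 1 atm. This step's reaction energy is -46.8 kcal/mol in electronic energy and -28.9 kcal/mol in free energy: a correction of +17.9 kcal/mol. The entropy term alone comes to +15.4 kcal/mol: the product is one molecule where two moved and turned freely, and that motion is now vibration; zero-point energy and thermal enthalpy make up the other +2.5 kcal/mol of the correction. Leaving the class aside and counting all 22,021 computed steps in which two molecules become one, none larger than 28 non-hydrogen atoms, the corrections have their median at +18.1 kcal/mol; +16.1 kcal/mol to +19.7 kcal/mol holds four in five; a step of an unknown class can go by this: add 18.1 kcal/mol to its electronic reaction energy, give or take 2.0 kcal/mol. That count is mostly of cycloadditions, though, and a whole class of any kind can lie outside its margin, often at about 15 kcal/mol. +17.5 kcal/mol is the median correction of 69 counted steps of this one class; four in five of them lie from +15.9 kcal/mol to +18.8 kcal/mol; this step lies inside that range. On a further step of the class the estimate of the reaction energy in free energy is its electronic reaction energy plus 17.5 kcal/mol, give or take 1.6 kcal/mol, as far as that range reaches from the median; both margins are on the correction between the two kinds of energy, neither on the level's own error. For this step the count of molecules alone leads to -28.7 kcal/mol, the calculation to -28.9 kcal/mol: a gap of 0.2 kcal/mol, inside the count's margin of 2.0 kcal/mol. The class's rule yields -46.8 kcal/mol plus 17.5 kcal/mol, that is -29.3 kcal/mol, and leaves 0.4 kcal/mol to the computed -28.9 kcal/mol: inside the class's margin of 1.6 kcal/mol; on this step the rule by the count of molecules is the closer of the two.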